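`C[C:5](C)=[O+:4][O-:1].N#CCCC[SH:7]`

Two methyl groups sit on C5, and C5 is joined by a double bond to O4. O4 carries a formal positive charge and a single bond to O1, which carries a formal negative charge and has no other neighbour. In the second molecule, S7 carries H7 on one side and, on the other, a chain of three methylene groups that ends in a cyano group. The cyano group stands on no reacting atom. C5 bears no hydrogen, and O1 bears none.

The two molecules and the product are drawn as `C[C:5](C)=[O+:4][O-:1].N#CCCC[SH:7]>>C[C:5](C)([O:4][OH:1])[S:7]CCCC#N`. The step drawn here, read from left to right, is an addition of the S-H bond of a single thiol molecule across a carbonyl oxide, computed in the gas phase.

Read from the drawing, C5-S7 and O1-H7 form, and S7-H7 breaks. H7 ends on O1, and S7 ends on C5. C5-O4 drops to a single bond, and the product has no formal charge on O4 or O1. C5 then carries four single bonds: two to methyl groups, one to O4 and one to S7. The two oxygen atoms stay joined, and the chain with its cyano group is the same on both sides of the arrow.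

Three matters stay open: where the transition state lies, how high it stands, and whether the bonds change together. Now to the calculation: here the level is B3LYP-D3(BJ)/def2-SVP in the gas phase, energies are told in electronic energy and a barrier is measured from the complex of the two partners, save where something else is named. The charges are IAO charges and the bond orders are of Wiberg's kind, in the IAO basis.

Take C5, S7 and O1, the atoms that receive the new bonds, along with H7: once 1% of the stretch of the path in which the bonds change lies behind, the electronic energy at B3LYP-D3(BJ)/def2-SVP in the gas phase has come to 1.8 kcal/mol above the complex of the two partners; C5-S7 measures 2.96 Å (bond order 0.07), O1-H7 measures 1.86 Å (0.10), S7-H7 measures 1.38 Å (0.88).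

Where does the transition state lie? The transition state lies at 31% of the stretch of the path in which the bonds change.

How far have the bond changes come at that point? Judged by how far the bond changes have come at the transition state, 26% on average (under 40% early, over 60% late), the transition state is early; the per cent of the stretch says where it lies on the way, which is another measure.

How high does the transition state stand? The calculation arrives at a barrier that comes to 3.6 kcal/mol above the complex of the two partners, in electronic energy at B3LYP-D3(BJ)/def2-SVP in the gas phase. Beside it stands a barrier that comes to 5.9 kcal/mol above the complex of the two partners, in electronic energy at ωB97M-V/def2-TZVP//B3LYP-D3(BJ)/def2-SVP in the gas phase.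

Do O1-H7 and S7-H7 change together or one after the other? Along the path O1-H7 and S7-H7 change together.

At which point of the stretch does each of these two reach its midpoint? O1-H7 is half changed at 38% of the stretch of the path in which the bonds change, and S7-H7 is half changed at 38% of that stretch.

And C5-S7, the other new bond? C5-S7 is half changed at 43% of that stretch.

Return now to C5, S7 and O1: once 97% of the stretch of the path in which the bonds change lies behind, the electronic energy at B3LYP-D3(BJ)/def2-SVP in the gas phase has come to 22.7 kcal/mol below the complex of the two partners; C5-S7 measures 2.03 Å (bond order 0.85), O1-H7 measures 0.99 Å (0.77), S7-H7 measures 2.17 Å (0.11).

The path goes on beyond the point at 97% of that stretch: the energy there is still 5.6 kcal/mol above the minimum at the product end of the path. The calculation arrives at a reaction energy of -28.3 kcal/mol between the minima at the two ends of the path, in electronic energy at B3LYP-D3(BJ)/def2-SVP in the gas phase.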